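`C=[C:1](C)[C:2](=O)[N:8]=[C:5]=N`

Look at the ring in which the bonds change: at the saddle point the reacting atoms C1, C2, N8 and C5 form a ring of four atoms. Let us see how that ring comes about from the drawn structures. The reactant is `C=[C:1](C)[C:2](=O)[N:8]=[C:5]=N`. In it C1, the carbon that bears the methyl group and the methylene end, is bonded to the carbonyl carbon C2. C2 is bonded to N8, and N8 is bonded to C5, the carbon that ends in a terminal nitrogen. The product is `[H]/N=[C:5](/[N:8]=[C:2]=O)[C:1](=C)C`. What has happened? The whole isopropenyl group has left C2 and arrived at C5. In the language of bonds, C1-C2 breaks and C5-C1 forms. N8 stays between C2 and C5 throughout, and the oxygen stays on C2, now as the end of a chain that begins at N8.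

One group migrates from one carbon to another across the nitrogen between them. You now have the questions that the structures leave open. How high is the barrier for such a migration? And how much does the answer depend on the level at which you ask?

To speak of energies you need a convention, and here it is: energies are given in electronic energy at B3LYP-D3(BJ)/def2-SVP in the gas phase, unless something else is named, and a barrier is counted from the minimum at the reactant end of the path. That level is also the one at which the saddle point and the minima on both sides of it were optimised; each of the other levels is a single point on those geometries.

Start with the geometry's own level. For the migration the calculation finds a barrier in electronic energy above the minimum at the reactant end of the path at B3LYP-D3(BJ)/def2-SVP in the gas phase that comes to 58.7 kcal/mol. Where does the path end? It ends with a -3.9 kcal/mol reaction energy in electronic energy between the minima at the two ends of the path at B3LYP-D3(BJ)/def2-SVP in the gas phase.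

Now take the next level by name. On the same set of structures you get a barrier in electronic energy above the minimum at the reactant end of the path at M06-2X/def2-TZVP//B3LYP-D3(BJ)/def2-SVP in the gas phase that comes to 59.8 kcal/mol. What is the shift? Here going from B3LYP-D3(BJ)/def2-SVP to M06-2X/def2-TZVP//B3LYP-D3(BJ)/def2-SVP, in electronic energy in the gas phase, raises the barrier, counted from the minimum at the reactant end of the path, by 1.1 kcal/mol. Beside that barrier stands a -4.4 kcal/mol reaction energy in electronic energy between the minima at the two ends of the path at M06-2X/def2-TZVP//B3LYP-D3(BJ)/def2-SVP in the gas phase.

One level remains. Its single points yield a barrier in electronic energy above the minimum at the reactant end of the path at ωB97M-V/def2-TZVP//B3LYP-D3(BJ)/def2-SVP in the gas phase that comes to 58.4 kcal/mol, and with it comes a -4.5 kcal/mol reaction energy in electronic energy between the minima at the two ends of the path at ωB97M-V/def2-TZVP//B3LYP-D3(BJ)/def2-SVP in the gas phase. And the shift this time? In this case going from B3LYP-D3(BJ)/def2-SVP to ωB97M-V/def2-TZVP//B3LYP-D3(BJ)/def2-SVP, in electronic energy in the gas phase, moves the barrier, counted from the minimum at the reactant end of the path, by 0.3 kcal/mol, which counts as about the same.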